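Let us begin with what the forecaster has in view. It sees the structures, the bonds that change, the level and the medium; what it cannot see is any number of the calculation. We write the step on the board: `C/[N+:2]([CH2-:8])=[CH:7]/c1ccc([N+](=O)[O-])cc1.C[C:5]#[C:3]Br>>C[N:2]1[CH2:8][C:5](C)=[C:3](Br)[C@@H:7]1c1ccc([N+](=O)[O-])cc1`. As drawn, from left to right, this step is a 1,3-dipolar cycloaddition of an azomethine ylide to an alkyne. Partner A is `[CH2-:8]/[N+:2](C)=[CH:7]\c1ccc([N+](=O)[O-])cc1`, which bears N2, C7 and C8, and partner B is `C[C:5]#[C:3]Br`, which bears C3 and C5.

Now we read the drawing. In partner A, N2 carries a methyl group and the formal positive charge, and it is double-bonded to C7. C7 bears the para-nitrophenyl ring, while C8 is the methylene end with the formal negative charge. In partner B, C3 carries the bromine and C5 the methyl group. Two bonds form, C7-C3 and C8-C5. The product is a five-membered ring holding one nitrogen.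

The forecaster reasoned that the nitrophenyl group should dampen the nucleophilicity of partner A. It reasoned that a triple bond substituted on both carbons should raise the barrier further. The forecaster thought a strongly exothermic step should pass an early transition state with both forming bonds still long. The forecaster expected C8-C5 to be the shorter forming bond at the transition state because C8 should be the more nucleophilic end and the unsubstituted one. The forecaster thought C7-C3 would stay longer because the aryl-bearing and bromine-bearing carbons should be less reactive partners.

Now the height of the climb. Unless something else is named, barriers are counted from the separated molecules and given in enthalpy, in the gas phase, at ωB97M-V/def2-TZVP//B3LYP-D3(BJ)/def2-SVP. On the geometries optimised at B3LYP-D3(BJ)/def2-SVP, the saddle point's and those of the minima on both sides, the barrier in enthalpy above the separated molecules in the gas phase comes to 4.0 kcal/mol at B3LYP-D3(BJ)/def2-TZVP, 5.6 kcal/mol at M06-2X/def2-TZVP and 3.9 kcal/mol at ωB97M-V/def2-TZVP. The blind forecast of 14.0 kcal/mol for the barrier in enthalpy above the separated molecules at ωB97M-V/def2-TZVP//B3LYP-D3(BJ)/def2-SVP in the gas phase turned out 10.1 kcal/mol too high.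

The saddle point itself has a single imaginary frequency of 297i cm-1, and the path runs in one stage. What does reaching it cost each molecule? The electronic distortion energy of partner A at B3LYP-D3(BJ)/def2-SVP in the gas phase, 5.5 kcal/mol, is smaller than that of partner B, 10.3 kcal/mol. Set beside these we have an electronic interaction energy of -14.7 kcal/mol between the two distorted partners at the transition state at B3LYP-D3(BJ)/def2-SVP in the gas phase. Over the whole step we arrive at a -87.3 kcal/mol reaction energy in enthalpy between the separate, relaxed molecules of the two sides at ωB97M-V/def2-TZVP//B3LYP-D3(BJ)/def2-SVP in the gas phase.

Next we mark the new bonds on the board, beginning at the aryl-bearing carbon. The optimised structure has a C7-C3 distance of 2.56 Å at the transition state. The forecast of 2.45 Å for C7-C3 turned out 0.11 Å too short, which counts as a hit. At the methylene end we find a C8-C5 distance of 2.44 Å. The forecast of 2.25 Å for C8-C5 turned out 0.19 Å too short. C7-C3 at the transition state, 2.56 Å, is longer than C8-C5, 2.44 Å. For scale, we write beside them a C7-C3 distance of 1.52 Å at the product end of the path and a C8-C5 distance of 1.51 Å.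

How far have the bonds come? The bond orders are of Wiberg's kind, in the IAO basis and the charges are IAO charges, at B3LYP-D3(BJ)/def2-SVP. We write up a bond order of 0.17 for C7-C3 at the transition state and a bond order of 0.21 for C8-C5. Beside them go a bond order of 2.54 for C3-C5 and a bond order of 1.37 for C8-N2. The pair of forming bonds carries a synchronicity of 0.90 at the transition state. On average the two forming bonds stand at 19% of their change in bond order at the transition state. The blind forecast that the transition state would be early holds: the transition state is early.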